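Two bonds define the step `C[C:6]([CH3:5])=[C:9](C)[N-:1][N+:10]#[C:3]c1c(F)c(F)c(F)c(F)c1F>>C[C:6](=[CH2:5])/[C:9](C)=[N:1]\[N:10]=[CH:3]\c1c(F)c(F)c(F)c(F)c1F`: H5-C3 forms and H5-C5 breaks. H5 starts on C5, a methyl carbon attached to C6, and ends on C3, the carbon that bears the pentafluorophenyl ring. The atoms between those two ends are redrawn as well: C5-C6 rises to a double bond, C9-N1 rises to a double bond, and C6-C9 drops to a single bond, while N10-C3 goes from triple to double. The formal charges on N1 and N10 are absent from the product as drawn. The step drawn here, read from left to right, is a [1,6] shift of hydrogen from a methyl group, cis to the dipole on the far carbon of the vinyl group, to the nitrile carbon of an N-vinyl nitrile imine, giving an azine. This shift is one of two rival steps of this nitrile imine, and this calculation does not show it to beat the other, ring closure to a 4H-pyrazole.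

How high is the saddle point between these two structures, and what becomes of that height when the kind of energy or the method changes? Unless something else is named, barriers are counted from the reactant at its lowest located minimum and given in electronic energy, in the gas phase, at ωB97M-V/def2-TZVP//B3LYP-D3(BJ)/def2-SVP. The bare electronic energy is the natural place to begin, and the calculation finds a barrier that comes to 25.7 kcal/mol above the reactant at its lowest located minimum, in electronic energy at ωB97M-V/def2-TZVP//B3LYP-D3(BJ)/def2-SVP in the gas phase. The next kind of energy brings in the vibrational zero point, with a barrier that comes to 22.6 kcal/mol above the reactant at its lowest located minimum, in electronic energy with zero-point energy at ωB97M-V/def2-TZVP//B3LYP-D3(BJ)/def2-SVP in the gas phase. Enthalpy comes next, as a barrier that comes to 21.9 kcal/mol above the reactant at its lowest located minimum, in enthalpy at ωB97M-V/def2-TZVP//B3LYP-D3(BJ)/def2-SVP in the gas phase. Free energy then appears as a barrier that comes to 23.8 kcal/mol above the reactant at its lowest located minimum, in free energy (harmonic, 1 atm) at ωB97M-V/def2-TZVP//B3LYP-D3(BJ)/def2-SVP in the gas phase. A separate treatment of the low modes yields a barrier that comes to 23.5 kcal/mol above the reactant at its lowest located minimum, in free energy (low modes after Grimme, 1 atm) at ωB97M-V/def2-TZVP//B3LYP-D3(BJ)/def2-SVP in the gas phase.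

The standard state of a dissolved species fixes the concentration, or for a gas the pressure, at which its free energy is quoted. The harmonic treatment on the concentration scale stands as a barrier that comes to 23.8 kcal/mol above the reactant at its lowest located minimum, in free energy (harmonic, 1 M) at ωB97M-V/def2-TZVP//B3LYP-D3(BJ)/def2-SVP in the gas phase. Its partner with treated low modes is a barrier that comes to 23.5 kcal/mol above the reactant at its lowest located minimum, in free energy (low modes after Grimme, 1 M) at ωB97M-V/def2-TZVP//B3LYP-D3(BJ)/def2-SVP in the gas phase.

A second view of these kinds of energy comes from the level that produced the geometries, where the barrier, counted from the reactant at its lowest located minimum, falls by 3.1 kcal/mol when electronic energy with zero-point energy takes the place of electronic energy at B3LYP-D3(BJ)/def2-SVP in the gas phase. There also the barrier, counted from the reactant at its lowest located minimum, falls by 3.8 kcal/mol when enthalpy takes the place of electronic energy at B3LYP-D3(BJ)/def2-SVP in the gas phase. For the last kind above, the barrier, counted from the reactant at its lowest located minimum, falls by 2.2 kcal/mol when free energy (low modes after Grimme, 1 M) takes the place of electronic energy at B3LYP-D3(BJ)/def2-SVP in the gas phase.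

What happens when the structures stay fixed and only the method for the energy changes? Keeping the structures of the saddle point and of the minima on both sides as B3LYP-D3(BJ)/def2-SVP gave them, the barrier in electronic energy above the reactant at its lowest located minimum in the gas phase is 24.8 kcal/mol at B3LYP-D3(BJ)/def2-SVP, 25.2 kcal/mol at B3LYP-D3(BJ)/def2-TZVP, 27.7 kcal/mol at M06-2X/def2-TZVP, 23.8 kcal/mol at PBE0-D3(BJ)/def2-TZVP and 25.7 kcal/mol at ωB97M-V/def2-TZVP. Set against the level of the geometries, the three other methods each give one comparison. For the first, in electronic energy in the gas phase, the change from B3LYP-D3(BJ)/def2-SVP to B3LYP-D3(BJ)/def2-TZVP//B3LYP-D3(BJ)/def2-SVP moves the barrier, counted from the reactant at its lowest located minimum, by 0.4 kcal/mol: the two values count as about the same. For the second, in electronic energy in the gas phase, the change from B3LYP-D3(BJ)/def2-SVP to M06-2X/def2-TZVP//B3LYP-D3(BJ)/def2-SVP raises the barrier, counted from the reactant at its lowest located minimum, by 2.9 kcal/mol. For the third, in electronic energy in the gas phase, the change from B3LYP-D3(BJ)/def2-SVP to PBE0-D3(BJ)/def2-TZVP//B3LYP-D3(BJ)/def2-SVP moves the barrier, counted from the reactant at its lowest located minimum, by 1.0 kcal/mol: the two values count as about the same.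

The azine marks the end of the path. The step has a reaction energy of -24.9 kcal/mol between the minima at the two ends of the path, in electronic energy at B3LYP-D3(BJ)/def2-SVP in the gas phase. The path shows a reaction energy of -30.6 kcal/mol between the minima at the two ends of the path, in electronic energy at ωB97M-V/def2-TZVP//B3LYP-D3(BJ)/def2-SVP in the gas phase.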